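The groups around the reacting atoms are what I look at in a drawing like this one. `C/[N:5]=[CH:3]/[O:7][c:4]1ccc(C2CC2)cn1>>C[N:5]([CH:3]=[O:7])[c:4]1ccc(C2CC2)cn1` On the left, C4 is a carbon of a six-membered ring with one ring nitrogen, and that ring nitrogen sits right next to C4. A cyclopropyl group stands straight across the ring from C4. C4 carries O7, O7 is joined to C3, C3 carries one hydrogen and a double bond to N5, and N5 carries a methyl group. On the right, N5 carries three groups: the methyl group, the ring and a formyl group. So the ring has moved from oxygen to nitrogen: C4-N5 forms and C4-O7 breaks. In the same step, O7-C3 rises to a double bond and C3-N5 drops to a single bond. No atom enters or leaves, and the cyclopropyl group and the methyl group keep their places. The step drawn here, read from left to right, is a Chapman rearrangement.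

What does it cost to move the ring across? The saddle point and the minima on both sides were optimised at B3LYP-D3(BJ)/def2-SVP, and every other level here is a single point on those geometries. How high is the barrier at each level, and how far apart do the numbers lie? The setting, unless another is named: electronic energy, B3LYP-D3(BJ)/def2-SVP, the gas phase, with a barrier measured from the reactant at its lowest located minimum. The geometry's own level gives a 41.5 kcal/mol barrier at B3LYP-D3(BJ)/def2-SVP in the gas phase, in electronic energy, above the reactant at its lowest located minimum. The first single point brings a 40.6 kcal/mol barrier at B3LYP-D3(BJ)/def2-TZVP//B3LYP-D3(BJ)/def2-SVP in the gas phase, in electronic energy, above the reactant at its lowest located minimum. Another supplies a 45.7 kcal/mol barrier at M06-2X/6-31G(d)//B3LYP-D3(BJ)/def2-SVP in the gas phase, in electronic energy, above the reactant at its lowest located minimum. The last one comes to a 41.6 kcal/mol barrier at ωB97X-D/6-311+G(d,p)//B3LYP-D3(BJ)/def2-SVP in the gas phase, in electronic energy, above the reactant at its lowest located minimum.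

Now the energy of the whole step, from the ring on oxygen to the ring on nitrogen. The optimised structures give a reaction energy of -24.0 kcal/mol at B3LYP-D3(BJ)/def2-SVP in the gas phase, in electronic energy, between the reactant and the product, each at its lowest located minimum. The first single point brings a reaction energy of -22.5 kcal/mol at B3LYP-D3(BJ)/def2-TZVP//B3LYP-D3(BJ)/def2-SVP in the gas phase, in electronic energy, between the reactant and the product, each at its lowest located minimum. Another supplies a reaction energy of -21.6 kcal/mol at M06-2X/6-31G(d)//B3LYP-D3(BJ)/def2-SVP in the gas phase, in electronic energy, between the reactant and the product, each at its lowest located minimum. The last one comes to a reaction energy of -24.5 kcal/mol at ωB97X-D/6-311+G(d,p)//B3LYP-D3(BJ)/def2-SVP in the gas phase, in electronic energy, between the reactant and the product, each at its lowest located minimum.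

How far does each single point stand from the barrier at the geometry's own level? Taking the levels in the same order, with B3LYP-D3(BJ)/def2-SVP as the reference, B3LYP-D3(BJ)/def2-TZVP//B3LYP-D3(BJ)/def2-SVP moves the barrier, counted from the reactant at its lowest located minimum, by no more than 0.9 kcal/mol, in electronic energy in the gas phase: the two values count as about the same. For the next one, with B3LYP-D3(BJ)/def2-SVP as the reference, M06-2X/6-31G(d)//B3LYP-D3(BJ)/def2-SVP gives a barrier, counted from the reactant at its lowest located minimum, that is 4.2 kcal/mol higher, in electronic energy in the gas phase. And for the last one, with B3LYP-D3(BJ)/def2-SVP as the reference, ωB97X-D/6-311+G(d,p)//B3LYP-D3(BJ)/def2-SVP moves the barrier, counted from the reactant at its lowest located minimum, by no more than 0.1 kcal/mol, in electronic energy in the gas phase: the two values count as about the same.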